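How high is the barrier for this step, and how far does that number differ from one level of theory to another?

Let us start with the bonds, in the step as drawn: `c1cc([C:1]2=[CH:5][C@H:10]3[CH:9]=[CH:2][C@@H:6]2[CH2:8][CH2:11]3)co1>>c1cc(-[c:1]2[cH:6][cH:2][cH:9][cH:10][cH:5]2)co1.[CH2:8]=[CH2:11]`. Nothing new has to be joined here. Two bonds must break, C6-C8 and C10-C11, and they are the two links that tie the bridge of C8 and C11 to the ring. C8-C11 rises to a double bond, and that bridge leaves as the small alkene. The six-membered ring of C1, C5, C10, C9, C2 and C6 stays behind as the benzene ring of the product, with the furan ring still attached at C1.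

The step drawn here, read from left to right, is a retro-Diels-Alder loss of an alkene from a bicyclooctadiene to an arene.

Two questions are open now. How high is the saddle point on the way from one side to the other? And what does each level say about the same structures? The saddle point and the minima on both sides were optimised at B3LYP-D3(BJ)/def2-SVP, and each other level is a single point on those structures.

Unless the sentence names something else, read every energy as electronic energy at B3LYP-D3(BJ)/def2-SVP in the gas phase and every barrier as measured from the reactant at its lowest located minimum. The path from `C1=C[C@@H]2CC[C@H]1C=C2c1ccoc1` crosses a 29.8 kcal/mol barrier at B3LYP-D3(BJ)/def2-SVP in the gas phase, in electronic energy, above the reactant at its lowest located minimum. Between the two sides of the step, the calculation gives a -1.3 kcal/mol reaction energy at B3LYP-D3(BJ)/def2-SVP in the gas phase, in electronic energy, between the separate, relaxed molecules of the two sides.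

Now take another functional with another basis set, M06-2X/def2-TZVP. The saddle point then stands at a 33.1 kcal/mol barrier at M06-2X/def2-TZVP//B3LYP-D3(BJ)/def2-SVP in the gas phase, in electronic energy, above the reactant at its lowest located minimum. For the two sides we have a -0.7 kcal/mol reaction energy at M06-2X/def2-TZVP//B3LYP-D3(BJ)/def2-SVP in the gas phase, in electronic energy, between the separate, relaxed molecules of the two sides. With B3LYP-D3(BJ)/def2-SVP as the reference, M06-2X/def2-TZVP//B3LYP-D3(BJ)/def2-SVP gives a barrier, counted from the reactant at its lowest located minimum, that is 3.3 kcal/mol higher, in electronic energy in the gas phase.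

Next comes ωB97X-D/def2-SVP, which keeps the basis set of the geometry and changes the functional. Here the step has a 38.5 kcal/mol barrier at ωB97X-D/def2-SVP//B3LYP-D3(BJ)/def2-SVP in the gas phase, in electronic energy, above the reactant at its lowest located minimum. Its two sides are separated by a 5.5 kcal/mol reaction energy at ωB97X-D/def2-SVP//B3LYP-D3(BJ)/def2-SVP in the gas phase, in electronic energy, between the separate, relaxed molecules of the two sides. With B3LYP-D3(BJ)/def2-SVP as the reference, ωB97X-D/def2-SVP//B3LYP-D3(BJ)/def2-SVP gives a barrier, counted from the reactant at its lowest located minimum, that is 8.7 kcal/mol higher, in electronic energy in the gas phase.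

Finally, ωB97X-D/def2-TZVP pairs that same functional with the basis set of M06-2X/def2-TZVP. The saddle point now stands at a 36.3 kcal/mol barrier at ωB97X-D/def2-TZVP//B3LYP-D3(BJ)/def2-SVP in the gas phase, in electronic energy, above the reactant at its lowest located minimum. The two sides come out with a 0.2 kcal/mol reaction energy at ωB97X-D/def2-TZVP//B3LYP-D3(BJ)/def2-SVP in the gas phase, in electronic energy, between the separate, relaxed molecules of the two sides. With B3LYP-D3(BJ)/def2-SVP as the reference, ωB97X-D/def2-TZVP//B3LYP-D3(BJ)/def2-SVP gives a barrier, counted from the reactant at its lowest located minimum, that is 6.5 kcal/mol higher, in electronic energy in the gas phase.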